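In `COC(=O)[C:2]1=[CH:5]C[CH:8]=[CH:7]1.c1coc(C[CH:6]=[O:4])n1>>COC(=O)[C:2]1=[CH:7][C@H:8]2C[C@@H:5]1[C@@H:6](Cc1ncco1)[O:4]2` two new bonds have to be made, C5-C6 and C8-O4. What happens to the bonds already there? C6-O4 drops to a single bond, C5-C2 drops to a single bond, C7-C8 drops to a single bond, and C2-C7 rises to a double bond. You can read all of that off the drawing. The five-membered ring carries the ester group on C2, and its two double bonds join C2 to C5 and C7 to C8. In the other molecule, the chain ends in the aldehyde carbon C6, doubly bonded to O4.

The step drawn here, read from left to right, is a hetero-Diels-Alder reaction of a diene with a heterodienophile.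

Where do you start? With one set of structures. The saddle point and the minima on both sides were optimised at B3LYP-D3(BJ)/def2-SVP, and every other level you meet today is a single point on those geometries. At the saddle point the reacting atoms form a ring of six atoms, and the shape is endo.

Two questions stand open. How high is the barrier at the geometry's own level, and what is the reaction energy there? And how far does each number differ when the structures stay as they are and only the level of the single point is another one?

Now to the energies: here the level is B3LYP-D3(BJ)/def2-SVP in the gas phase, energies are told in electronic energy and a barrier is measured from the separated molecules, save where something else is named. The calculation finds a 13.3 kcal/mol barrier above the separated molecules, in electronic energy at B3LYP-D3(BJ)/def2-SVP in the gas phase. For the two sides of the step it yields a reaction energy of -14.0 kcal/mol between the separate, relaxed molecules of the two sides, in electronic energy at B3LYP-D3(BJ)/def2-SVP in the gas phase.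

What does B3LYP/6-31G(d) give for these structures? The answer is a 23.9 kcal/mol barrier above the separated molecules, in electronic energy at B3LYP/6-31G(d)//B3LYP-D3(BJ)/def2-SVP in the gas phase. Beside it stands a reaction energy of -4.6 kcal/mol between the separate, relaxed molecules of the two sides, in electronic energy at B3LYP/6-31G(d)//B3LYP-D3(BJ)/def2-SVP in the gas phase. Going from B3LYP-D3(BJ)/def2-SVP to B3LYP/6-31G(d)//B3LYP-D3(BJ)/def2-SVP, in electronic energy in the gas phase, raises the barrier, counted from the separated molecules, by 10.6 kcal/mol.

Swap the basis set alone: what comes of B3LYP/def2-SVP? You get a 24.7 kcal/mol barrier above the separated molecules, in electronic energy at B3LYP/def2-SVP//B3LYP-D3(BJ)/def2-SVP in the gas phase. The two sides are separated by a reaction energy of -3.6 kcal/mol between the separate, relaxed molecules of the two sides, in electronic energy at B3LYP/def2-SVP//B3LYP-D3(BJ)/def2-SVP in the gas phase. Going from B3LYP-D3(BJ)/def2-SVP to B3LYP/def2-SVP//B3LYP-D3(BJ)/def2-SVP, in electronic energy in the gas phase, raises the barrier, counted from the separated molecules, by 11.4 kcal/mol.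

Now go back to the geometry's own level and swap its basis set. What do you find at B3LYP-D3(BJ)/def2-TZVP? On those same geometries you find an 18.7 kcal/mol barrier above the separated molecules, in electronic energy at B3LYP-D3(BJ)/def2-TZVP//B3LYP-D3(BJ)/def2-SVP in the gas phase. Its companion is a reaction energy of -6.7 kcal/mol between the separate, relaxed molecules of the two sides, in electronic energy at B3LYP-D3(BJ)/def2-TZVP//B3LYP-D3(BJ)/def2-SVP in the gas phase. Going from B3LYP-D3(BJ)/def2-SVP to B3LYP-D3(BJ)/def2-TZVP//B3LYP-D3(BJ)/def2-SVP, in electronic energy in the gas phase, raises the barrier, counted from the separated molecules, by 5.4 kcal/mol.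

Keep that basis set and swap the functional: how about PBE0-D3(BJ)/def2-TZVP? Here you have a 15.0 kcal/mol barrier above the separated molecules, in electronic energy at PBE0-D3(BJ)/def2-TZVP//B3LYP-D3(BJ)/def2-SVP in the gas phase. For the two sides there is a reaction energy of -16.4 kcal/mol between the separate, relaxed molecules of the two sides, in electronic energy at PBE0-D3(BJ)/def2-TZVP//B3LYP-D3(BJ)/def2-SVP in the gas phase. Going from B3LYP-D3(BJ)/def2-SVP to PBE0-D3(BJ)/def2-TZVP//B3LYP-D3(BJ)/def2-SVP, in electronic energy in the gas phase, raises the barrier, counted from the separated molecules, by 1.7 kcal/mol.

One level remains, ωB97X-D/6-311+G(d,p), with its own functional and its own basis set. The same saddle point now carries an 18.8 kcal/mol barrier above the separated molecules, in electronic energy at ωB97X-D/6-311+G(d,p)//B3LYP-D3(BJ)/def2-SVP in the gas phase. The same minima give a reaction energy of -14.0 kcal/mol between the separate, relaxed molecules of the two sides, in electronic energy at ωB97X-D/6-311+G(d,p)//B3LYP-D3(BJ)/def2-SVP in the gas phase. Going from B3LYP-D3(BJ)/def2-SVP to ωB97X-D/6-311+G(d,p)//B3LYP-D3(BJ)/def2-SVP, in electronic energy in the gas phase, raises the barrier, counted from the separated molecules, by 5.5 kcal/mol.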